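`C[C:8]1=[CH:6][C@@H:5](c2ccncc2)[O:2]1>>C[C:8](/[CH:6]=[CH:5]/c1ccncc1)=[O:2]`

`C[Si](C)(C)C[C@H:5]1[CH:6]=[C:8](C)[O:2]1>>C[Si](C)(C)C/[CH:5]=[CH:6]/[C:8](C)=[O:2]`

The two reactions drawn here belong to one class: read from left to right, each is a four-electron ring opening of a 2H-oxete.

Both reactions start from the same four-membered ring of one oxygen and three carbons. Around this ring the atoms run O2, C8, C6, C5, and C5 is bonded back to O2. C8 carries a methyl group and is double-bonded to C6, while C6 and C5 each carry one hydrogen. In the 4-pyridyl member and the (trimethylsilyl)methyl member alike, O2-C5 breaks and the ring opens. O2-C8 rises to a double bond, C8-C6 drops to a single bond, and C6-C5 rises to a double bond. The one group that is changed stands directly on C5, an atom that loses its bond to O2. The 4-pyridyl member carries there a six-membered ring with one nitrogen, joined through the ring carbon opposite that nitrogen. The (trimethylsilyl)methyl member carries a methylene carbon bonded to a silicon with three methyl groups. Each product is an open-chain methyl ketone with its carbonyl group at C8-O2. Its C6-C5 double bond is drawn trans, with C8 on one side and the changed group on the other.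

The energies in both media rest on the geometries optimised in the gas phase; at 1.0 kcal/mol or less a gap counts as too close to call; electronic energy and the level B3LYP-D3(BJ)/def2-SVP apply to every barrier here; the two barriers have the same kind of zero: the reactant at its lowest located minimum. The 4-pyridyl member's barrier stands at 19.9 kcal/mol and the (trimethylsilyl)methyl member's at 16.0 kcal/mol in the gas phase: the (trimethylsilyl)methyl member has the lower barrier, by 3.9 kcal/mol. The 4-pyridyl member comes to a barrier of 19.4 kcal/mol in a conductor-like polarizable continuum model of toluene, the (trimethylsilyl)methyl member to one of 15.3 kcal/mol; the gap is 4.1 kcal/mol, and the lower barrier is the (trimethylsilyl)methyl member's. From the gas phase to the conductor-like model of toluene the 4-pyridyl member's barrier moves by -0.5 kcal/mol and the (trimethylsilyl)methyl member's by -0.7 kcal/mol; the gap between the two, counted as the (trimethylsilyl)methyl member's barrier less the 4-pyridyl member's, changes from -3.9 kcal/mol to -4.1 kcal/mol, by 0.2 kcal/mol. For the 367 pairs counted in this class, which 263 reactions make up, barriers move by 1.0 kcal/mol in the median, gaps by 0.2 kcal/mol, each taken without its sign; in eight of ten pairs the gap moves by 0.5 kcal/mol at most; of the 295 pairs whose gap is called in the gas phase, the order in the conductor-like model of toluene is the same in 288, the reverse in none and too close to call in 7; the class's count takes in this pair too. With a further pair of the class in view, the gap in the gas phase stands for the gap in the conductor-like model of toluene, give or take 0.5 kcal/mol in eight cases of ten; a barrier by itself moves by 1.0 kcal/mol in the median, at least twice as far as a gap (0.2 kcal/mol); what is counted is what the change of medium does to a pair's gap, not the error of the continuum model. This pair's own move of the gap, 0.2 kcal/mol, lies within the 0.5 kcal/mol that covers eight cases of ten; the order of the two holds, with the (trimethylsilyl)methyl member the lower in the gas phase as in the conductor-like model of toluene.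

How often such an estimate holds was counted on some computed cases of the class; for further cases it may hold less often.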